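`CC(C)O[C@H:8]([O:4][CH:5]=[CH2:2])[CH:7]=[CH2:1]`

Six atoms take part in this step, and at the saddle point they close a ring: C1, C7, C8, O4, C5 and C2. In the reactant `CC(C)O[C@H:8]([O:4][CH:5]=[CH2:2])[CH:7]=[CH2:1]` five bonds link them in a chain. C8 bears an isopropoxy group, the vinyl group made of C7 and C1, and the oxygen O4, which in turn carries the vinyl group made of C5 and C2. The two methylene ends, C1 and C2, are the open ends of the chain.

Which bonds have to change to reach `CC(C)O/[CH:8]=[CH:7]/[CH2:1][CH2:2][CH:5]=[O:4]`? C2-C1 forms and O4-C8 breaks. C5-O4 rises to a double bond, which makes the aldehyde group, and C8-C7 rises to a double bond, which makes the new enol ether. C2-C5 drops to a single bond, and C7-C1 drops to a single bond. The isopropoxy group stays on C8 throughout.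

What shape does the ring of reacting atoms take at the saddle point? The optimised structure has a chair of six atoms. It was located at B3LYP-D3(BJ)/def2-SVP in the gas phase, as were the minima on both sides. All other levels named below are single points on those structures.

How high is the barrier, and how does the number differ between these levels? A convention comes before any answer: energies are given in electronic energy at B3LYP-D3(BJ)/def2-SVP in the gas phase, unless something else is named, and a barrier is counted from the reactant at its lowest located minimum. For this saddle point the calculation finds that, keeping the structures of the saddle point and of the minima on both sides as B3LYP-D3(BJ)/def2-SVP gave them, the barrier in electronic energy above the reactant at its lowest located minimum in the gas phase is 21.0 kcal/mol at B3LYP-D3(BJ)/def2-SVP, 19.5 kcal/mol at B3LYP-D3(BJ)/def2-TZVP, 29.4 kcal/mol at M06-2X/6-31G(d), 28.4 kcal/mol at M06-2X/def2-TZVP and 27.5 kcal/mol at ωB97M-V/def2-TZVP.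

What does the step give back on the product side? The geometry's own level yields a reaction energy in electronic energy between the separate, relaxed molecules of the two sides at B3LYP-D3(BJ)/def2-SVP in the gas phase that comes to -17.2 kcal/mol. With the same name and the other basis set there is a reaction energy in electronic energy between the separate, relaxed molecules of the two sides at B3LYP-D3(BJ)/def2-TZVP//B3LYP-D3(BJ)/def2-SVP in the gas phase that comes to -16.8 kcal/mol. Next stands a reaction energy in electronic energy between the separate, relaxed molecules of the two sides at M06-2X/6-31G(d)//B3LYP-D3(BJ)/def2-SVP in the gas phase that comes to -16.4 kcal/mol. Its partner has a reaction energy in electronic energy between the separate, relaxed molecules of the two sides at M06-2X/def2-TZVP//B3LYP-D3(BJ)/def2-SVP in the gas phase that comes to -15.2 kcal/mol. The remaining level returns a reaction energy in electronic energy between the separate, relaxed molecules of the two sides at ωB97M-V/def2-TZVP//B3LYP-D3(BJ)/def2-SVP in the gas phase that comes to -16.4 kcal/mol.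

How large is each shift of the barrier against the geometry's own level? The levels are taken in the same order. In electronic energy in the gas phase, the change from B3LYP-D3(BJ)/def2-SVP to B3LYP-D3(BJ)/def2-TZVP//B3LYP-D3(BJ)/def2-SVP lowers the barrier, counted from the reactant at its lowest located minimum, by 1.5 kcal/mol. In electronic energy in the gas phase, the change from B3LYP-D3(BJ)/def2-SVP to M06-2X/6-31G(d)//B3LYP-D3(BJ)/def2-SVP raises the barrier, counted from the reactant at its lowest located minimum, by 8.4 kcal/mol. In electronic energy in the gas phase, the change from B3LYP-D3(BJ)/def2-SVP to M06-2X/def2-TZVP//B3LYP-D3(BJ)/def2-SVP raises the barrier, counted from the reactant at its lowest located minimum, by 7.4 kcal/mol. In electronic energy in the gas phase, the change from B3LYP-D3(BJ)/def2-SVP to ωB97M-V/def2-TZVP//B3LYP-D3(BJ)/def2-SVP raises the barrier, counted from the reactant at its lowest located minimum, by 6.5 kcal/mol.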